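In the step `c1c(c[c:1]c(c1C1CC1)N(C(=O)CC(O)=O)C[CH:4]=[CH2:5])O[C@@H](C)c1c(ccc(c1Cl)F)Cl>>[CH2:5][C@@H:4]1[c:1]2cc(cc(c2N(C(CC(O)=O)=O)C1)C1CC1)O[C@H](c1c(ccc(F)c1Cl)Cl)C`, how far apart are C4 and C1 at the transition state, and how high does the barrier lie?

What happens here is an attack of an aryl radical on an allyl group that makes a five-membered ring. In the reactant, C1 is a carbon of the benzene ring that bears no hydrogen and carries the unpaired electron. The ring carbon next to C1 bears the amide nitrogen. That nitrogen carries an acyl chain ending in a carboxylic acid, and it also carries the allyl group, whose inner alkene carbon is C4 and whose terminal methylene carbon is C5. A cyclopropyl group stands on the far side of the nitrogen-bearing carbon, and an ether oxygen stands on the ring carbon next but one to C1.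

The drawn structures show what has to change. C4-C1 forms, and C5-C4 becomes single. In the product, C5 is a methylene carbon with the unpaired electron, and C4 is part of the new ring.

What do these two bonds look like at the saddle point? The calculation places C4-C1 at 2.29 Å in the transition state and C5-C4 at 1.35 Å at the saddle. The alkene bond has its reference in C5-C4 at 1.32 Å at the start of the path. On the other side of the step stand C5-C4 at 1.48 Å at the product end and C4-C1 at 1.52 Å at the path's product end.

How large is the barrier, and where does the step finish? Gas-phase electronic energy is meant, counted from the minimum on the reactant side. A neural network potential named OrbMol v2 yielded energies and coordinates. For this ring closure the computation finds a barrier that comes to 6.8 kcal/mol. The step as a whole has a -30.0 kcal/mol reaction energy from start to end of the path. One starting conformer underlies the barrier. The potential was fitted to ωB97M-V/def2-TZVPD.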